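The 2-fluorophenyl member: `Fc1ccccc1CC[S@H+:8][SiH2-:1]>>Fc1ccccc1CC[S:8][SiH3:1]`

The cyclopentyl member: `C1CCC(CC[S@@H+:8][SiH2-:1])C1>>C1CCC(CC[S:8][SiH3:1])C1`

Read from left to right, both reactions drawn here are of one class: each is a shift of a hydrogen from sulfur to silicon in the Lewis adduct of a silylene with a single thiol molecule, the second half of the insertion into the S-H bond, computed in the gas phase.

Both reactions start from the same core: a sulfur atom, S8, that holds a hydrogen, H8, and is bonded to a silicon atom, Si1, which carries two hydrogens of its own. As drawn, S8 has a formal plus charge and Si1 a formal minus charge. S8 also holds a chain of two methylene groups. The chemistry at the core is one move in both: H8 goes across from sulfur to silicon. In that step the bond Si1-H8 forms and the bond S8-H8 breaks. Si1 and S8 are joined by a single line on both sides of the drawing. The one thing changed sits at the other end of the chain. In the 2-fluorophenyl member the chain ends in a benzene ring with a fluorine on the ring carbon next to the one holding the chain. In the cyclopentyl member it ends in a saturated five-membered carbon ring, attached through one ring carbon. Neither group sits on S8 or Si1, or on an atom next to them: two chain carbons lie between the group and S8. Each product is an uncharged molecule: S8 holds the chain and Si1, and Si1 holds three hydrogens.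

At 1.0 kcal/mol or less a gap counts as too close to call; for either member a barrier is the height above the reactant at its lowest located minimum; both kinds of energy are computed on one set of geometries, optimised at B3LYP-D3(BJ)/def2-SVP, with the harmonic frequencies from there; every barrier below is computed at B3LYP-D3(BJ)/def2-SVP in the gas phase; the free energies are for 298.15 K, each molecule taken as an ideal gas at 1 atm.

In electronic energy one finds a barrier of 18.9 kcal/mol for the 2-fluorophenyl member and of 15.4 kcal/mol for the cyclopentyl member: the cyclopentyl member has the lower barrier, by 3.5 kcal/mol.

In free energy, the 2-fluorophenyl member has a barrier of 15.8 kcal/mol and the cyclopentyl member one of 13.7 kcal/mol; between the two lies a gap of 2.1 kcal/mol, the cyclopentyl member being the lower.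

From electronic energy to free energy the 2-fluorophenyl member's barrier moves by -3.1 kcal/mol and the cyclopentyl member's by -1.7 kcal/mol; the cyclopentyl member's barrier less the 2-fluorophenyl member's makes a gap of -3.5 kcal/mol before the change and of -2.1 kcal/mol after, a move of 1.4 kcal/mol.

Among 123 counted pairs that 117 reactions of the class form, the sizes of the moves have these medians: 2.3 kcal/mol for a barrier, 0.4 kcal/mol for a gap; for eight of ten gaps the move is 0.9 kcal/mol or less; 50 of the pairs have a gap that is called in electronic energy: in free energy the order is kept in 41 of these, turned round in none and too close to call in 9; this pair is among those counted.

Should a further pair of this class come up, carry the gap over from electronic energy to free energy unchanged and allow 0.9 kcal/mol, which covers eight cases of ten; against a gap's 0.4 kcal/mol, a barrier's own median move is 2.3 kcal/mol: twice as much or more; these numbers leave aside how near the harmonic treatment comes to the truth.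

Worked on this pair: a move of 1.4 kcal/mol, beyond the allowance of 0.9 kcal/mol; the order of the two holds, with the cyclopentyl member the lower in electronic energy as in free energy.

How often such an estimate holds was counted on some computed cases of the class; for further cases it may hold less often.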